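`[O-][S@@+]1CCCC[C@]1(/C(S)=N/C[CH2:8])c1cccnc1.[CH2:3]=[CH:1]C(=O)OC`

The bonds to watch are C8-C3 and C3-C1 in `[O-][S@@+]1CCCC[C@]1(/C(S)=N/C[CH2:8])c1cccnc1.[CH2:3]=[CH:1]C(=O)OC>>COC(=O)[CH:1][CH2:3][CH2:8]C/N=C(\S)[C@]1(c2cccnc2)CCCC[S@+]1[O-]`. C8-C3 forms, C3-C1 becomes single, and nothing breaks as drawn. In kind, the step is an attack of a carbon radical on an alkene with an acceptor group.

Look at the substrate. C8 is the methylene end of a two-carbon chain on the imine nitrogen, and it carries the unpaired electron. That nitrogen is double-bonded to a carbon bearing a sulfur atom. This carbon sits on a six-membered ring that holds a positively charged sulfur with a negatively charged oxygen on it, and the same ring carbon bears a pyridine ring. In the methyl acrylate, C3 is the bare methylene end of the alkene and C1 carries the ester group. In the product, the unpaired electron sits on C1, right beside the ester group.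

How close do C8 and C3 stand at the saddle point, and how long is C3-C1 there? For comparison, the alkene of the methyl acrylate shows a C3-C1 length of 1.32 Å at the reactant end of the path. The transition state has C8-C3 measuring 2.36 Å at the saddle point and a C3-C1 distance of 1.35 Å at the saddle. The product shows C8-C3 of length 1.54 Å at the product end and a C3-C1 distance of 1.48 Å at the end of the path.

One note on the energies: counting starts at the partners' complex, in gas-phase free energy (Grimme's treatment of low modes, 298 K, 1 atm). Behind both energies and geometries stands a neural network potential, OrbMol v2.

How high is the climb? This step has a barrier of 5.2 kcal/mol. And what is the balance of the whole step? The computation finds a reaction energy that comes to -26.1 kcal/mol from the first minimum to the last. The start is one located arrangement of the partners, in one conformer, which need not be the lowest. The potential approximates ωB97M-V in def2-TZVPD.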